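`C=[C:8]([CH:2]=[O:7])[NH:4]N`

Study note to self: the ring to keep in view is the ring of four reacting atoms at the saddle point, namely C2, O7, C8 and N4, in `C=[C:8]([CH:2]=[O:7])[NH:4]N>>C=[C:8]1[O:7][C@@H:2]1[NH:4]N`. A carbon-nitrogen bond forms, a carbon-oxygen bond forms, a carbon-nitrogen bond breaks and a carbon-oxygen double bond becomes a single bond: this step and the other members of its class, steps that start from one molecule, taken from two public data sets and computed anew, share this pattern of bonds. The sorting looks at the changing bonds and at which of them share an atom, at nothing beyond in the molecule; the members hold up to 9 non-hydrogen atoms.

The reactant is a small open-chain aldehyde, with no ring and no stereocentre as drawn. Keep the two carbons apart: C2 is the aldehyde carbon, and C8 is the alkene carbon next to it. C8 carries a methylene end through its double bond, and it also carries C2 and N4. C2 bears one hydrogen and is double-bonded to O7. N4 bears one hydrogen and a terminal amino group, which makes a hydrazinyl group attached to C8. Both sides of the arrow hold the same atoms, so this is an isomerisation of one molecule. Now the changes, bond by bond. N4-C8 breaks. N4-C2 forms, and the hydrazinyl group now sits on the old aldehyde carbon. C2-O7 drops to a single bond. C8-O7 forms. The product is a methyleneoxirane: its new three-membered ring consists of C2, C8 and O7, with the methylene end outside the ring on C8. C2 now bears hydrogen, N4 and O7 and is a stereocentre, drawn as one defined configuration.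

B3LYP-D3(BJ)/def2-SVP, gas phase, for energies, geometries and harmonic frequencies alike; in this class one molecule passes through the saddle point, and both barriers count from the minimum at the reactant end of the path. Zero-point energy is what a molecule's vibrations keep at absolute zero; a barrier takes in its change from starting point to saddle point. For this step the calculation gives 92.7 kcal/mol in electronic energy and 89.2 kcal/mol with zero-point energy: its correction is -3.5 kcal/mol. In the 104 steps counted for this class the median correction is -1.8 kcal/mol, four in five from -3.2 kcal/mol to -0.8 kcal/mol; this step's correction lies under that range. With only the electronic barrier of a further step in hand: take off 1.8 kcal/mol, keep 1.4 kcal/mol as margin; at least four of five counted steps lay inside. 92.7 kcal/mol less 1.8 kcal/mol leaves 90.9 kcal/mol; computed: 89.2 kcal/mol; the gap, 1.7 kcal/mol, lies outside the margin.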